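`COC(=O)c1ccc([S@@:7](=[O:3])[S:6][CH3:1])cc1`

Which molecules stand on the two sides of this step, and which bonds separate them? On the left, a benzene ring carries a methyl ester group and, para to it, the sulfur S7, which bears the oxygen O3 by a double bond and the second sulfur S6 by a single bond; S6 in turn bears the methyl carbon C1, and H1 is one of the three hydrogens on C1. The step as drawn, with these labels, is `COC(=O)c1ccc([S@@:7](=[O:3])[S:6][CH3:1])cc1>>COC(=O)c1ccc([S:7][OH:3])cc1.[S:6]=[CH2:1]`. The step drawn here, read from left to right, is a syn elimination of a thiosulfinate over five centres, giving a thiocarbonyl compound and a sulfenic acid.

The left side is a single molecule, `COC(=O)c1ccc([S@@:7](=[O:3])[S:6][CH3:1])cc1`. The right side holds two molecules: the sulfenic acid `COC(=O)c1ccc([S:7][OH:3])cc1` and the thiocarbonyl compound `[CH2:1]=[S:6]`. One bond is new on the product side: H1-O3 forms, and O3 ends in a hydrogen. Two bonds are gone: H1-C1 breaks, which takes H1 off the methyl carbon, and S6-S7 breaks, which puts the two sulfur atoms into different molecules. C1-S6 rises to a double bond. The sulfur-oxygen link at S7 is drawn double on the left and single on the right. S7 is drawn as a stereocentre on the left and as a two-coordinate sulfur on the right.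

The class is one in which one molecule becomes two; geometries, harmonic frequencies and energies are all computed at B3LYP-D3(BJ)/def2-SVP in the gas phase; each reaction energy is the difference between the separate, relaxed molecules of the two sides: what the product side has, less what the reactant side has. The electronic reaction energy of this step, 19.7 kcal/mol, becomes 17.1 kcal/mol with zero-point energy: the correction amounts to -2.6 kcal/mol. The correction is a change in zero-point energy, the energy that every vibration keeps even at absolute zero: where one molecule splits, some of its vibrations turn into translation and rotation of the two parts, which takes from the product side's zero-point energy. Whatever the class, over 8,144 computed steps in which one molecule becomes two, the largest with 24 non-hydrogen atoms, the middle one of the corrections is -3.8 kcal/mol; four in five stay between -5.0 kcal/mol and -2.4 kcal/mol; for a step whose class is not counted, that gives: electronic reaction energy less 3.8 kcal/mol, margin 1.4 kcal/mol. For the 83 steps counted in this class alone the correction has a median of -2.5 kcal/mol and spans -2.8 kcal/mol to -2.0 kcal/mol in four cases of five; the step told here stands inside that range. On a further step of the class the estimate of the reaction energy with zero-point energy is its electronic reaction energy less 2.5 kcal/mol, give or take 0.5 kcal/mol, that range's farthest reach from its median; the margins told here describe the correction's spread, not the reaction energy's accuracy. This step by the coarser rule: 15.9 kcal/mol, against 17.1 kcal/mol from the calculation, a gap of 1.2 kcal/mol, inside that rule's margin of 1.4 kcal/mol. The class's rule on this step: 19.7 kcal/mol less 2.5 kcal/mol gives 17.2 kcal/mol, 0.1 kcal/mol from the computed 17.1 kcal/mol, inside the class's margin of 0.5 kcal/mol; of the two the class's rule lands nearer.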